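The core of this molecule is a quinazoline, a pyrimidine ring fused to a benzene ring. The pyrimidine ring carries a piperazine through one of its nitrogens, and the other piperazine nitrogen is acylated by a furan carbonyl group, with a nitro group on the furan at the carbon farthest from the ring oxygen's carbonyl-bearing neighbour. The fused benzene ring is joined by a single bond to a dichlorophenyl ring.

`O=C(c1ccc([N+](=O)[O-])o1)N1CCN(c2ncnc3c2c[c:7]([Cl:1])[c:4](-[c:6]2[cH:3]cc(Cl)c[c:8]2[Cl:9])[cH:2]3)CC1`

The part that turns is the single bond C6-C4, which links the dichlorophenyl ring to the benzene ring of the quinazoline. What happens here is the passage of two linked aromatic rings through one plane. The piperazine, the carbonyl group and the furan all lie at the far end of the quinazoline and take no direct part in the turn. What matters are the atoms on either side of the bond. Around C6-C4, C8 bears a chlorine, C3 bears a hydrogen, C7 bears a chlorine and C2 bears a hydrogen. C2 stands beside the fusion carbon that bears a ring nitrogen, and a further chlorine sits opposite C6 on the dichlorophenyl ring, away from the axis.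

The drawing leaves several questions open. How tight do the contacts become on each edge as the rings pass? Does the bond C6-C4 stretch, and does the ring angle at C6 bend? What does the passage cost, and do the two ends of the turn differ in energy?

Structures and energies were produced by OrbMol v2, which is a neural network potential. Geometry comes first. In the flat form C8 lines up with C2, and C3 with C7. At the transition state the twist about C6-C4 comes to 2°; it is about 75° before the turn and about 80° after the turn. The dihedral angle C8-C6-C4-C7 measures 177° at the transition state. Where C8 passes C2, Cl9···H2 closes to 2.19 Å in the transition state. On the edge where C3 faces C7, the closest contact at the transition state is H3···Cl1 at 2.18 Å. C6-C4 goes from 1.49 Å through 1.51 Å in the transition structure to 1.49 Å. The angle C3-C6-C4 stays at 120° throughout.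

The energies come from the same calculation as these geometries. The potential approximates ωB97M-V/def2-TZVPD. One convention governs the figures that follow. Values are gas-phase electronic energy, measured from the starting form. The passage carries a barrier of 19.0 kcal/mol. The barrier rests on one initial conformer. The end minus the start is 0.1 kcal/mol, too little to call one the lower. Only this passage was computed, not the one that brings C8 past C7.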